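Two bonds are at issue in `[N:1]1(Cc2ccccc2)[C@H]2CCCC[C@H](O)[C@@H]2[C@@H](c2cccc(F)c2)C1.[CH2:6](C=C)[Br:2]>>C=C[CH2:6][N@+:1]1(Cc2ccccc2)C[C@H](c2cccc(F)c2)[C@H]2[C@@H](O)CCCC[C@@H]21.[Br-:2]`: N1-C6 forms and C6-Br2 breaks. The step is a halide displacement at carbon by a tertiary amine. N1 is the ring nitrogen of the substrate, bonded to three carbons, one of them the methylene carbon of the benzyl group. C6 is the methylene carbon of the allyl bromide, bonded to the vinyl group and to Br2. In the product N1 bears four carbons and a formal positive charge, and Br2 stands apart as bromide with a formal negative charge. The hydroxyl group and the fluorophenyl ring of the substrate appear unchanged on the product side. One saddle point lies between the two sides, and its height poses two questions. Which kind of energy is meant? And from which zero is the height counted? Here gas-phase electronic energy is meant, counted from the isolated molecules, if nothing else is said. Both energies and geometries were computed with a neural network potential, OrbMol v2. The calculation gives the step a barrier of 21.5 kcal/mol in electronic energy above the separated molecules. Free energy comes next, with the low modes treated after Grimme. In that treatment the entropy of each vibration lies between that of a harmonic oscillator and that of a free rotor, closer to the rotor the softer the vibration, while zero-point energy and enthalpy stay harmonic. On the scale of free energy (low modes treated after Grimme, 1 atm and 298 K), the barrier from the separated molecules lies 15.8 kcal/mol higher than in electronic energy. In this kind of energy this step has a barrier of 37.3 kcal/mol in free energy above the separate molecules. The zero remains. How far apart do the two candidates lie, the separated molecules on one side and the two partners held together in one minimum on the other? Counting from the complex of the two partners instead of the separate molecules puts 6.4 kcal/mol on the electronic barrier. The step then has a barrier of 27.9 kcal/mol in electronic energy above the partners' complex. The free-energy counterpart is a barrier of 31.0 kcal/mol in free energy above the partners' complex. One starting conformer stands behind the barrier. The potential approximates ωB97M-V/def2-TZVPD.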